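Groups first, straight off the drawing: `COC[C:2](=[CH2:3])[CH2:6][N+:4](C)(C)[O-:1]>>COC[C:2]([CH2:3][O:1][N:4](C)C)=[CH2:6]`. On the left, N4 is a positively charged nitrogen holding two methyl groups, the negatively charged oxygen O1 and the methylene carbon C6. C6 is bonded to C2, which bears a methoxymethyl group and is doubly bonded to C3, a terminal methylene. The methoxymethyl group is a methylene joined through an ether oxygen to a methyl, and its methylene is what touches C2. Neither C3 nor C6 has any substituent: both carry two hydrogens. The step drawn here, read from left to right, is a [2,3]-Meisenheimer rearrangement of an allylic amine oxide.

The left side, `[CH2:3]=[C:2](COC)[CH2:6][N+:4](C)(C)[O-:1]`, is a neutral molecule overall, with its two charges on neighbouring atoms. The right side, `[CH2:6]=[C:2](COC)[CH2:3][O:1][N:4](C)C`, carries no formal charges: O1 links C3 to N4, and C6 is now the terminal methylene on C2. New on that side is C3-O1, which forms between the oxygen and the carbon that was the alkene end. C6-N4 breaks, which takes the nitrogen off C6. C2-C6 rises to a double bond and C3-C2 drops to a single bond.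

One set of geometries, optimised at B3LYP-D3(BJ)/def2-SVP, serves both levels; the comparison is of electronic energies in the gas phase; by reaction energy is meant the difference between the reactant and the product, each at its lowest located minimum. For this step the calculation gives a reaction energy of -14.9 kcal/mol at B3LYP-D3(BJ)/def2-SVP and of -10.9 kcal/mol at B3LYP-D3(BJ)/def2-TZVP: a shift of +4.0 kcal/mol. For this class (33 counted steps), the median shift is +3.7 kcal/mol and eight of ten fall between +2.6 kcal/mol and +4.3 kcal/mol; this step is among those counted and lies inside that span. For a further step of this class, add 3.7 kcal/mol to its reaction energy at B3LYP-D3(BJ)/def2-SVP to estimate the one at B3LYP-D3(BJ)/def2-TZVP, usually to within 1.1 kcal/mol, as far as that span reaches from the median; it is the shift's spread that the margin measures: how near either level comes to the true value is another matter. Worked on this step, -14.9 kcal/mol plus 3.7 kcal/mol makes -11.2 kcal/mol, against -10.9 kcal/mol at B3LYP-D3(BJ)/def2-TZVP; 0.3 kcal/mol apart, inside the margin.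

How often such an estimate holds was counted on some computed cases of the class; for further cases it may hold less often.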